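The forecaster in this case had the structures before it, together with the bonds that change. What it could not see was any number from the calculation. The step as drawn is `[Cl:4][c:6]1c(Cc2c(Cl)cccc2C)c(ccn1Cc1cc(ccc1)Cl)=O.[n-:9]1nccc1>>[c:6]1(-[n:9]2nccc2)c(c(ccn1Cc1cccc(c1)Cl)=O)Cc1c(cccc1C)Cl.[Cl-:4]`. In kind, the step is an attack by an anionic nucleophile on an aromatic carbon that bears a halogen. In the substrate, C6 carries Cl4 and is bonded to the ring nitrogen, which bears a chlorobenzyl group. The other ring neighbour of C6 bears the second benzyl group. In the pyrazolide, N9 carries the formal negative charge. The drawing shows that C6-N9 forms and C6-Cl4 breaks, with chloride as the second product.

The forecaster reasoned that attack at C6 would resemble a conjugate addition, with the incoming charge reaching the carbonyl oxygen. It thought the ring nitrogen's donation into the same carbonyl would temper that acceptor character. The forecaster judged the pyrazolide to be a soft and weak anion. The forecaster reasoned that an anion already bound to the substrate would keep little of the advantage of a bare anion in the gas phase. It expected both benzyl groups beside C6 to bend away as that carbon pyramidalised, at some cost in energy. The forecaster judged chloride to be a good leaving group, and it expected this and the carbonyl acceptor to offset the weak nucleophile and the partial loss of ring conjugation. The forecaster pictured a tetrahedral-like C6 in the transition state. It expected C6-N9 to be partly formed and C6-Cl4 to be stretched as the chlorine departed. The forecaster concluded that these opposing factors would balance at a single value for the barrier, and it committed itself to one length for each of the two bonds.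

Both geometries and energies were taken from the neural network potential OrbMol v2. Counting starts at the complex of both partners, in gas-phase electronic energy.

For the step as a whole, the calculation finds a reaction energy of -34.6 kcal/mol between the minima at either end, with the products together as one complex. The height of the saddle point comes out as a barrier of 17.0 kcal/mol. The blind forecast of 15.0 kcal/mol for the barrier was 2.0 kcal/mol too low. The barrier is counted from a single conformer and arrangement of the partners, and a lower one may exist.

The geometry of the saddle point comes next. GFN2-xTB yielded both the charges and the Wiberg bond orders. The product has C6-N9 measuring 1.42 Å at the end of the path, and the computed saddle point shows C6-N9 measuring 1.98 Å at the saddle point. The forecast of 1.85 Å for C6-N9 ended up 0.13 Å too short. The same structure shows a C6-N9 bond order of 0.37, next to a C6-Cl4 bond order of 0.92. The reactant has C6-Cl4 of length 1.73 Å at the reactant end of the path, and the saddle point has C6-Cl4 at 1.77 Å at the saddle point. The guess of 2.05 Å for C6-Cl4 came out 0.28 Å too long. The potential stands in for ωB97M-V/def2-TZVPD. To agree with DFT on steps of this kind, the energy of the saddle point was lowered by three tenths of a kcal/mol.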